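`[H]/N=N\[C:7](=O)[CH2:1][C:4](=O)[OH:3]`

At the saddle point the reacting atoms C7, C1, C4 and O3 form a ring of four atoms, and every bond that changes lies in it. The reactant `[H]/N=N\[C:7](=O)[CH2:1][C:4](=O)[OH:3]` carries a methylene carbon, C1, between two carbonyl carbons. One of them, C7, bears the diazenyl group; the other, C4, belongs to the carboxylic acid group and holds the hydroxyl oxygen O3. The whole step is `[H]/N=N\[C:7](=O)[CH2:1][C:4](=O)[OH:3]>>O=[C:4]=[CH2:1].[H]/N=N\[C:7](=O)[OH:3]`. The hydroxyl group leaves the acid carbon and settles on the acyl carbon. In the labels, C7-O3 forms, while C1-C7 breaks and C4-O3 breaks. The remaining edge of the ring, C1-C4, rises to a double bond. C4 keeps its carbonyl oxygen, so the fragment made of C1 and C4 departs as ketene, `C=C=O`. C7 keeps the diazenyl group and its own carbonyl oxygen, takes up O3 with its hydrogen and becomes the acid `[H]/N=N\C(=O)O`.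

One molecule is thus cut into two through a ring of four atoms. How high is the barrier of such a step, and what does the reaction energy come to? A barrier is always a barrier at some named level, which raises a further question: by how much does the number differ when other levels are applied to the same structures? For what comes next, the level is B3LYP-D3(BJ)/def2-SVP in the gas phase and the energies are given in electronic energy, unless something else is named; a barrier is counted from the minimum at the reactant end of the path. The saddle point and the minima on both sides of it were optimised at that level; every other level enters as a single point on those structures.

For the climb from the reactant minimum to the saddle point the calculation finds a 59.0 kcal/mol barrier in electronic energy above the minimum at the reactant end of the path at B3LYP-D3(BJ)/def2-SVP in the gas phase. Across the step it gives a reaction energy of 25.4 kcal/mol in electronic energy between the minima at the two ends of the path at B3LYP-D3(BJ)/def2-SVP in the gas phase. The first variation leaves out the dispersion correction and keeps all else, with the result a 59.6 kcal/mol barrier in electronic energy above the minimum at the reactant end of the path at B3LYP/def2-SVP//B3LYP-D3(BJ)/def2-SVP in the gas phase. On the size of that term, at B3LYP-D3(BJ)/def2-SVP, in electronic energy, the D3(BJ) dispersion term moves the barrier, counted from the minimum at the reactant end of the path, by 0.6 kcal/mol, which counts as about the same. The reaction energy has its counterpart there in a reaction energy of 24.0 kcal/mol in electronic energy between the minima at the two ends of the path at B3LYP/def2-SVP//B3LYP-D3(BJ)/def2-SVP in the gas phase.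

Next come the two levels with the triple-zeta basis set. One of them yields a 59.4 kcal/mol barrier in electronic energy above the minimum at the reactant end of the path at M06-2X/def2-TZVP//B3LYP-D3(BJ)/def2-SVP in the gas phase, alongside a reaction energy of 24.5 kcal/mol in electronic energy between the minima at the two ends of the path at M06-2X/def2-TZVP//B3LYP-D3(BJ)/def2-SVP in the gas phase. Against the level of the geometry, going from B3LYP-D3(BJ)/def2-SVP to M06-2X/def2-TZVP//B3LYP-D3(BJ)/def2-SVP, in electronic energy in the gas phase, moves the barrier, counted from the minimum at the reactant end of the path, by 0.4 kcal/mol, which counts as about the same. The other yields a 58.0 kcal/mol barrier in electronic energy above the minimum at the reactant end of the path at ωB97M-V/def2-TZVP//B3LYP-D3(BJ)/def2-SVP in the gas phase, alongside a reaction energy of 25.1 kcal/mol in electronic energy between the minima at the two ends of the path at ωB97M-V/def2-TZVP//B3LYP-D3(BJ)/def2-SVP in the gas phase. For this last level, going from B3LYP-D3(BJ)/def2-SVP to ωB97M-V/def2-TZVP//B3LYP-D3(BJ)/def2-SVP, in electronic energy in the gas phase, moves the barrier, counted from the minimum at the reactant end of the path, by 1.0 kcal/mol, which counts as about the same.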